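On the left of `C[C@@H:9]1[CH:5]=[C:1](c2ccncc2)[CH2:4][C:7](=O)[O:6]1>>C/[CH:9]=[CH:5]\[C:1](c1ccncc1)=[CH2:4].O=[C:7]=[O:6]` stands a ring of six atoms. C9 carries a methyl group and is bonded to the ring oxygen O6. C1 carries the pyridine ring and has a double bond to C5. C7 is the carbonyl carbon, bonded to O6 and to the methylene carbon C4.

Which bonds change on the way to the right-hand side? C4-C7 breaks and C9-O6 breaks. C4-C1 rises to a double bond, C5-C9 rises to a double bond, O6-C7 rises to a double bond and C1-C5 drops to a single bond. The ring is gone, and carbon dioxide stands beside the open chain.

The step drawn here, read from left to right, is a retro-hetero-Diels-Alder loss of carbon dioxide from a 3,6-dihydro-2-pyranone to a diene.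

At which level was the geometry found? The saddle point and the minima on both sides were optimised at B3LYP-D3(BJ)/def2-SVP, and every other level here is a single point on those geometries.

What does each of those levels do to the barrier? Energies are given in electronic energy at B3LYP-D3(BJ)/def2-SVP in the gas phase, unless something else is named, and a barrier is counted from the reactant at its lowest located minimum. Take first the level that keeps the basis set of the geometry.

In electronic energy in the gas phase, the change from B3LYP-D3(BJ)/def2-SVP to ωB97X-D/def2-SVP//B3LYP-D3(BJ)/def2-SVP raises the barrier, counted from the reactant at its lowest located minimum, by 8.0 kcal/mol.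

The next level changes the basis set of that method.

In electronic energy in the gas phase, the change from B3LYP-D3(BJ)/def2-SVP to ωB97X-D/6-311+G(d,p)//B3LYP-D3(BJ)/def2-SVP raises the barrier, counted from the reactant at its lowest located minimum, by 3.7 kcal/mol.

Two further levels bring other functionals, each with a basis set of its own.

In electronic energy in the gas phase, the change from B3LYP-D3(BJ)/def2-SVP to ωB97M-V/def2-TZVP//B3LYP-D3(BJ)/def2-SVP raises the barrier, counted from the reactant at its lowest located minimum, by 6.4 kcal/mol.

In electronic energy in the gas phase, the change from B3LYP-D3(BJ)/def2-SVP to M06-2X/6-31G(d)//B3LYP-D3(BJ)/def2-SVP raises the barrier, counted from the reactant at its lowest located minimum, by 9.8 kcal/mol.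

How high, then, is the barrier at each level? The step starts from a 43.3 kcal/mol barrier in electronic energy above the reactant at its lowest located minimum at B3LYP-D3(BJ)/def2-SVP in the gas phase. The first single point yields a 51.3 kcal/mol barrier in electronic energy above the reactant at its lowest located minimum at ωB97X-D/def2-SVP//B3LYP-D3(BJ)/def2-SVP in the gas phase. The second brings a 47.0 kcal/mol barrier in electronic energy above the reactant at its lowest located minimum at ωB97X-D/6-311+G(d,p)//B3LYP-D3(BJ)/def2-SVP in the gas phase. The third comes to a 49.7 kcal/mol barrier in electronic energy above the reactant at its lowest located minimum at ωB97M-V/def2-TZVP//B3LYP-D3(BJ)/def2-SVP in the gas phase. The fourth stands at a 53.1 kcal/mol barrier in electronic energy above the reactant at its lowest located minimum at M06-2X/6-31G(d)//B3LYP-D3(BJ)/def2-SVP in the gas phase.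

Where do the two sides of the reaction lie relative to each other? Taking the levels in the same sequence, the step begins with a reaction energy in electronic energy between the separate, relaxed molecules of the two sides at B3LYP-D3(BJ)/def2-SVP in the gas phase that comes to 6.5 kcal/mol. The first single point has a reaction energy in electronic energy between the separate, relaxed molecules of the two sides at ωB97X-D/def2-SVP//B3LYP-D3(BJ)/def2-SVP in the gas phase that comes to 9.7 kcal/mol. The second has a reaction energy in electronic energy between the separate, relaxed molecules of the two sides at ωB97X-D/6-311+G(d,p)//B3LYP-D3(BJ)/def2-SVP in the gas phase that comes to 4.1 kcal/mol. The third has a reaction energy in electronic energy between the separate, relaxed molecules of the two sides at ωB97M-V/def2-TZVP//B3LYP-D3(BJ)/def2-SVP in the gas phase that comes to 5.9 kcal/mol. The fourth has a reaction energy in electronic energy between the separate, relaxed molecules of the two sides at M06-2X/6-31G(d)//B3LYP-D3(BJ)/def2-SVP in the gas phase that comes to 11.7 kcal/mol.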